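Two bonds have to be made in `[CH2:5]=[CH:9][CH:2]=[CH2:6].c1ccc([C:1](c2ccccc2)=[S:3])cc1>>c1ccc([C:1]2(c3ccccc3)[CH2:5][CH:9]=[CH:2][CH2:6][S:3]2)cc1`: C5-C1 and C6-S3. No bond is lost outright. C1-S3 drops to a single bond. Along the four-carbon chain of the diene, C5-C9 drops to a single bond, C2-C6 drops to a single bond too, and C9-C2 rises to a double bond. C1 carries both phenyl rings on both sides of the arrow. The drawn product is a six-membered ring with one sulfur in it and one carbon-carbon double bond. As drawn, from left to right, this step is a hetero-Diels-Alder reaction of a diene with a thiocarbonyl compound.

Reading this as someone who makes ring compounds, I want to know what stands between the two starting molecules and that ring, and what the figure depends on. The saddle point and the minima on both sides were optimised at B3LYP-D3(BJ)/def2-SVP in the gas phase. Every other level here is a single point on those geometries. How high is the barrier? How far does the number differ from level to level, and what happens to the reaction energy along the way?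

What follows is electronic energy at B3LYP-D3(BJ)/def2-SVP in the gas phase, with each barrier counted from the separated molecules, wherever nothing else is named. For the climb to the saddle point, the calculation gives a barrier of 9.5 kcal/mol above the separated molecules, in electronic energy at B3LYP-D3(BJ)/def2-SVP in the gas phase. The whole step, from the two starting molecules to the ring, comes with a reaction energy that comes to -31.6 kcal/mol between the separate, relaxed molecules of the two sides, in electronic energy at B3LYP-D3(BJ)/def2-SVP in the gas phase.

What does a change of basis set alone do for this saddle point? The next single point brings a barrier of 10.5 kcal/mol above the separated molecules, in electronic energy at B3LYP-D3(BJ)/6-31G(d)//B3LYP-D3(BJ)/def2-SVP in the gas phase. The same run has a reaction energy that comes to -30.1 kcal/mol between the separate, relaxed molecules of the two sides, in electronic energy at B3LYP-D3(BJ)/6-31G(d)//B3LYP-D3(BJ)/def2-SVP in the gas phase. Another basis set gives a barrier of 13.1 kcal/mol above the separated molecules, in electronic energy at B3LYP-D3(BJ)/def2-TZVP//B3LYP-D3(BJ)/def2-SVP in the gas phase. For the whole step, that single point has a reaction energy that comes to -25.8 kcal/mol between the separate, relaxed molecules of the two sides, in electronic energy at B3LYP-D3(BJ)/def2-TZVP//B3LYP-D3(BJ)/def2-SVP in the gas phase. Set side by side with the starting figure, from B3LYP-D3(BJ)/def2-SVP to B3LYP-D3(BJ)/def2-TZVP//B3LYP-D3(BJ)/def2-SVP the barrier, counted from the separated molecules, rises by 3.6 kcal/mol; both barriers are in electronic energy in the gas phase.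

And with other functionals on those geometries? The first of the two remaining levels brings a barrier of 14.9 kcal/mol above the separated molecules, in electronic energy at M06-2X/def2-TZVP//B3LYP-D3(BJ)/def2-SVP in the gas phase. Its figure for the whole step is a reaction energy that comes to -33.3 kcal/mol between the separate, relaxed molecules of the two sides, in electronic energy at M06-2X/def2-TZVP//B3LYP-D3(BJ)/def2-SVP in the gas phase. Against the starting figure, from B3LYP-D3(BJ)/def2-SVP to M06-2X/def2-TZVP//B3LYP-D3(BJ)/def2-SVP the barrier, counted from the separated molecules, rises by 5.4 kcal/mol; both barriers are in electronic energy in the gas phase. The last level on the list brings a barrier of 14.5 kcal/mol above the separated molecules, in electronic energy at ωB97X-D/def2-SVP//B3LYP-D3(BJ)/def2-SVP in the gas phase. Its figure for the whole step is a reaction energy that comes to -38.6 kcal/mol between the separate, relaxed molecules of the two sides, in electronic energy at ωB97X-D/def2-SVP//B3LYP-D3(BJ)/def2-SVP in the gas phase. Against the starting figure once again, from B3LYP-D3(BJ)/def2-SVP to ωB97X-D/def2-SVP//B3LYP-D3(BJ)/def2-SVP the barrier, counted from the separated molecules, rises by 5.0 kcal/mol; both barriers are in electronic energy in the gas phase.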